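Three bonds change their connection in `C=[C:2]([C:4](N)=[C:3](N)[NH2:1])[CH3:5]>>[CH4:5].[H]/[N:1]=[C:3](\N)[C:4](N)=[C:2]=C`. As drawn, the reactant is a diene that carries a methyl group on one inner carbon and three amino groups on the other double bond; the products are methane and an allene bearing an amidine group. C5-H1 forms, while N1-H1 and C5-C2 break, and the reacting atoms close a ring of six at the transition state. In the calculation, at the product end of the path the product molecules lie side by side in one complex.

The IAO charges on the named atoms, at B3LYP-D3(BJ)/def2-SVP, in e, each at the reactant end of the path, at the transition state and at the product end: H1 0.26, 0.23, 0.16; N1 -0.49, -0.46, -0.51; C3 0.23, 0.27, 0.26; C4 -0.07, -0.04, 0.04; C2 0.01, 0.05, -0.01; C5 -0.39, -0.61, -0.55. C5 is the carbon of the methyl group, bonded in the reactant to the inner alkene carbon C2 and in the product to the hydrogen that came from an amino nitrogen; among the named atoms C5 has become more negative by 0.22 e on the way to the transition state, more than any other. Taken together, the named atoms bear more charge, whatever its sign, at the transition state than at either end of the path.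

Bond by bond, the Wiberg order (IAO basis, at B3LYP-D3(BJ)/def2-SVP) at the reactant end of the path, the transition state, the product end: C5-H1 0.01, 0.37, 0.95; N1-H1 0.90, 0.52, 0.02; C5-C2 1.02, 0.31, 0.00; C3-N1 1.15, 1.42, 1.76; C4-C3 1.50, 1.18, 0.98; C4-C2 1.13, 1.50, 1.77. C5-C2 is the bond that holds the methyl group to the carbon chain, and C5-H1 is the bond that completes methane: at the transition state C5-C2, which breaks, has gone through 70% of its change in bond order, the most among the bonds that form or break, and C5-H1, which forms, through 38%, the least. The synchronicity at the transition state is 0.81: it is counted only over the bonds that form or break (C5-H1, N1-H1 and C5-C2), not over those that only change their order, and 1 would mean that all of them have gone through the same share of their change in bond order. Both of these bonds end at the methyl carbon C5. Added up over the changing bonds that end at one atom, the Wiberg orders at the reactant end of the path, at the transition state and at the product end come to: C5 (C5-H1 and C5-C2): 1.03, 0.68, 0.95, lowest at the transition state. For the departure of the methyl group with the amino hydrogen H1, the computed path shows a 77.5 kcal/mol barrier in electronic energy above the minimum at the reactant end of the path at ωB97M-V/def2-TZVP//B3LYP-D3(BJ)/def2-SVP in the gas phase.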